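`C[C:5](=[S:7])[O:8][c:6]1ccccc1-c1ccc(F)cc1`

The bonds at stake are C6-S7 and C6-O8, in the step drawn as `C[C:5](=[S:7])[O:8][c:6]1ccccc1-c1ccc(F)cc1>>C[C:5]([S:7][c:6]1ccccc1-c1ccc(F)cc1)=[O:8]`. As drawn, from left to right, this step is a 1,3 shift of an aryl group from oxygen to sulfur in O-aryl thiono compounds.

On the left stands a thiono ester of acetic acid: C5 carries a methyl group, a double bond to S7 and a single bond to O8, and O8 is joined to the aryl carbon C6. Sulfur S7 is terminal there, bonded to C5 alone. On the right stands a thioester of the same acid: C5 carries the methyl group, a double bond to O8 and a single bond to S7, and S7 is joined to C6. Oxygen O8 is terminal on this side, bonded to C5 alone. C6-S7 is the new bond on the product side, and C6-O8 is gone from it. In the same step, O8-C5 rises to a double bond and C5-S7 drops to a single bond. Atom C6 belongs to a benzene ring and bears no hydrogen. The ring carbon next to C6 on one side carries a second benzene ring, and that second ring has a fluorine atom at the position opposite the bond between the two rings. The ring carbon next to C6 on the other side carries hydrogen.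

Electronic energies in the gas phase are used throughout; by reaction energy is meant the difference between the reactant and the product, each at its lowest located minimum; both levels are run on one set of geometries, from B3LYP-D3(BJ)/def2-SVP. From B3LYP-D3(BJ)/def2-SVP to B3LYP-D3(BJ)/def2-TZVP this step's reaction energy goes from -10.0 kcal/mol to -12.3 kcal/mol; that is a shift of -2.3 kcal/mol. Within the class, over 253 counted steps, the median shift is -2.4 kcal/mol and eight of ten fall between -2.9 kcal/mol and -2.2 kcal/mol; this step, one of those counted, lies inside that span. With a further step of this class in hand, take 2.4 kcal/mol off its reaction energy at B3LYP-D3(BJ)/def2-SVP to estimate the one at B3LYP-D3(BJ)/def2-TZVP, give or take 0.5 kcal/mol (how far that span reaches from its median); it is the shift's spread that the margin measures: how near either level comes to the true value is another matter. For this step the rule yields -10.0 kcal/mol less 2.4 kcal/mol, that is -12.4 kcal/mol, where B3LYP-D3(BJ)/def2-TZVP gives -12.3 kcal/mol; the two values lie 0.1 kcal/mol apart, inside the margin; taken over unchanged, the value at B3LYP-D3(BJ)/def2-SVP would lie 2.3 kcal/mol from the one at B3LYP-D3(BJ)/def2-TZVP.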